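`C[CH:3]=[N+:5]=[N-:7].COC[C:8]#[N:9]>>COC[C:8]1=[N:9][N:7]=[N:5][C@H:3]1C`

`C[CH:3]=[N+:5]=[N-:7].C1COC([C:8]#[N:9])O1>>C[C@@H:3]1[N:5]=[N:7][N:9]=[C:8]1C1OCCO1`

Read from left to right, both reactions drawn here are of one class: each is a 1,3-dipolar cycloaddition of a diazo compound to a cyano group.

One group is the whole difference between the two drawings: C8 carries a methoxymethyl group in the methoxymethyl member and a 1,3-dioxolan-2-yl group in the 1,3-dioxolan-2-yl member. That group sits directly on C8, an atom that takes a new bond. In the methoxymethyl member, C8 is joined to a methylene carbon bonded to an oxygen that bears a methyl group. In the 1,3-dioxolan-2-yl member, C8 is joined to a ring carbon held between two oxygens, in a five-membered ring closed by a two-carbon bridge. Each of these partners is a cyano compound, with C8 triple-bonded to N9. The diazo partner is the same in both members: C3 bears a methyl group and a hydrogen and is double-bonded to N5, which carries the formal positive charge, and N5 is double-bonded to the terminal N7, which carries the formal negative charge. Two bonds form, C3-C8 and N7-N9, and no bond breaks outright. C3-N5 drops to a single bond, and C8-N9 stands as a double bond in the product. Each product is a five-membered ring of C3, N5, N7, N9 and C8, with the methyl group on C3 and the varied group on C8.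

Which barrier is the lower is said only for gaps over 1.0 kcal/mol; the geometries come from B3LYP-D3(BJ)/def2-SVP for both kinds of energy, the harmonic frequencies from the same level; the level and the medium stay the same throughout: B3LYP-D3(BJ)/def2-SVP, in the gas phase; either member's barrier starts from the separated molecules; the free energies are for 298.15 K, each molecule taken as an ideal gas at 1 atm; at the saddle point the two molecules move as one: of two molecules' translation and rotation only one molecule's is left, and the free energy counts that loss where the electronic energy does not.

The methoxymethyl member's barrier stands at 11.6 kcal/mol and the 1,3-dioxolan-2-yl member's at 10.7 kcal/mol in electronic energy; at 0.9 kcal/mol apart the two are too close to call.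

In free energy one finds a barrier of 26.2 kcal/mol for the methoxymethyl member and of 24.7 kcal/mol for the 1,3-dioxolan-2-yl member, a gap of 1.5 kcal/mol with the 1,3-dioxolan-2-yl member as the lower.

The change from electronic energy to free energy moves the methoxymethyl member's barrier by +14.6 kcal/mol and the 1,3-dioxolan-2-yl member's by +14.0 kcal/mol; taken as the 1,3-dioxolan-2-yl member's barrier less the methoxymethyl member's, the gap is -0.9 kcal/mol in electronic energy and -1.5 kcal/mol in free energy, a move of 0.6 kcal/mol.

For the 32 pairs counted in this class, which 31 reactions make up, by size, the median move is 13.7 kcal/mol for a barrier and 0.7 kcal/mol for a gap, and eight gaps of ten move by 1.2 kcal/mol or less; among the 23 pairs with a called gap in electronic energy the order is the same in free energy for 17, the other way round for none and too close to call for 6; this pair is among those counted.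

If a further pair of this class is in question, the gap in free energy is usually found within 1.2 kcal/mol of the gap in electronic energy; against a gap's 0.7 kcal/mol, a barrier's own median move is 13.7 kcal/mol: twice as much or more; none of these numbers says how accurate the harmonic treatment is.

Worked on this pair: a move of 0.6 kcal/mol, within the allowance of 1.2 kcal/mol; in electronic energy the two are too close to call; in free energy the 1,3-dioxolan-2-yl member has the lower barrier.

How often such an estimate holds was counted on some computed cases of the class; for further cases it may hold less often.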